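Which bonds are made and broken, between which named atoms, in the step `Brc1ccc([C:4](=[CH2:7])/[CH:2]=[CH:1]\[CH3:9])cc1>>Brc1ccc(/[C:4]([CH3:7])=[CH:2]/[CH:1]=[CH2:9])cc1`, and what barrier does the calculation give for it? As drawn, from left to right, this step is a [1,5]-sigmatropic hydrogen shift.

The bond H9-C7 has to be made and the bond H9-C9 has to be broken, and four carbon-carbon bonds change their order in the same step. The reactant `[CH2:7]=[C:4](/[CH:2]=[CH:1]\[CH3:9])c1ccc(Br)cc1` is a conjugated diene: C7 is a terminal methylene carbon doubly bonded to C4, C4 is singly bonded to C2, and C2 is doubly bonded to C1. C1 carries a methyl group, C9, and H9 is one of its three hydrogens. C4 carries a benzene ring with bromine para to C4. C2 and C1 each bear one hydrogen, and C7 bears two. At the C1-C2 double bond, C4 and C9 stand on the same side, as drawn. The carbons C7, C4, C2, C1 and C9 form one open chain of five, and H9 passes from C9 at one end of it to C7 at the other. C9-C1 rises to a double bond and C2-C4 rises to a double bond, while C1-C2 drops to a single bond and C4-C7 drops to a single bond.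

The product `[CH2:9]=[CH:1]/[CH:2]=[C:4](\[CH3:7])c1ccc(Br)cc1` has its double bonds at C2-C4 and C9-C1: C9 is now a terminal methylene carbon, and C7 is a methyl group that holds the former H9. At the C2-C4 double bond, C1 stands on the same side as C7 and opposite the ring.

Gas phase, electronic energies, barriers from the reactant at its lowest located minimum; the geometries come from B3LYP-D3(BJ)/def2-SVP. This step's barrier reads 31.8 kcal/mol at B3LYP/def2-SVP and 32.4 kcal/mol at B3LYP-D3(BJ)/def2-SVP, a move by +0.6 kcal/mol. Among the 502 steps of its class computed alike the median move is -1.2 kcal/mol; between -2.9 kcal/mol and +0.6 kcal/mol lie eight of ten: this step lies at the upper edge of that span. The barrier at B3LYP/def2-SVP with the class's median added came within 1.8 kcal/mol of the barrier at B3LYP-D3(BJ)/def2-SVP in eight of ten or more of these steps: allow for as much on a next step of the class. This step's own sum, 30.6 kcal/mol, misses its barrier at B3LYP-D3(BJ)/def2-SVP by 1.8 kcal/mol: within the allowance.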